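Exam question: for the step `N#Cc1ccc([N:1]=[N+:9]=[N-:8])cc1.C[C:6](C)=[CH:4][N+](=O)[O-]>>C[C:6]1(C)[N:8]=[N:9][N:1](c2ccc(C#N)cc2)[C@@H:4]1[N+](=O)[O-]`, what barrier and what reaction energy does each level of theory give on one set of optimised structures?

The ring of atoms in which the bonds change holds five atoms at the saddle point: N1, N9, N8, C6 and C4. As drawn, from left to right, this step is a 1,3-dipolar cycloaddition of an azide to an alkene. In the drawn structures, N1 bears the benzene ring with the cyano group, and N8 is the far end of the azide. C4 bears the nitro group and one hydrogen, while C6 bears the two methyl groups. Two bonds form: N1-C4 and N8-C6. N1-N9 drops to a single bond, and C4-C6 drops to a single bond.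

The saddle point and the minima on both sides were optimised at B3LYP-D3(BJ)/def2-SVP, and each further level is a single point on those geometries. How high is the barrier at the geometry's own level, and what energy separates the two sides? Unless something else is named, barriers are counted from the separated molecules and given in electronic energy, in the gas phase, at B3LYP-D3(BJ)/def2-SVP. The calculation gives a 14.5 kcal/mol barrier above the separated molecules, in electronic energy at B3LYP-D3(BJ)/def2-SVP in the gas phase. For the two sides it finds a reaction energy of -29.1 kcal/mol between the separate, relaxed molecules of the two sides, in electronic energy at B3LYP-D3(BJ)/def2-SVP in the gas phase.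

What happens when the basis set is the one thing changed, as in B3LYP-D3(BJ)/def2-TZVP? On those geometries the step now shows a 19.2 kcal/mol barrier above the separated molecules, in electronic energy at B3LYP-D3(BJ)/def2-TZVP//B3LYP-D3(BJ)/def2-SVP in the gas phase. Set against B3LYP-D3(BJ)/def2-SVP, B3LYP-D3(BJ)/def2-TZVP//B3LYP-D3(BJ)/def2-SVP raises the barrier, counted from the separated molecules, by 4.7 kcal/mol; both barriers are in electronic energy in the gas phase. The two sides now stand at a reaction energy of -22.0 kcal/mol between the separate, relaxed molecules of the two sides, in electronic energy at B3LYP-D3(BJ)/def2-TZVP//B3LYP-D3(BJ)/def2-SVP in the gas phase.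

Two levels with other names remain. What does M06-2X/6-31G(d) give on these geometries? Its single points yield a 17.7 kcal/mol barrier above the separated molecules, in electronic energy at M06-2X/6-31G(d)//B3LYP-D3(BJ)/def2-SVP in the gas phase, and for the two sides a reaction energy of -36.2 kcal/mol between the separate, relaxed molecules of the two sides, in electronic energy at M06-2X/6-31G(d)//B3LYP-D3(BJ)/def2-SVP in the gas phase. Set against B3LYP-D3(BJ)/def2-SVP, M06-2X/6-31G(d)//B3LYP-D3(BJ)/def2-SVP raises the barrier, counted from the separated molecules, by 3.2 kcal/mol; both barriers are in electronic energy in the gas phase.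

And what of ωB97M-V/def2-TZVP? Here the saddle point lies at a 20.6 kcal/mol barrier above the separated molecules, in electronic energy at ωB97M-V/def2-TZVP//B3LYP-D3(BJ)/def2-SVP in the gas phase. The two sides come out at a reaction energy of -33.6 kcal/mol between the separate, relaxed molecules of the two sides, in electronic energy at ωB97M-V/def2-TZVP//B3LYP-D3(BJ)/def2-SVP in the gas phase. Set against B3LYP-D3(BJ)/def2-SVP, ωB97M-V/def2-TZVP//B3LYP-D3(BJ)/def2-SVP raises the barrier, counted from the separated molecules, by 6.1 kcal/mol; both barriers are in electronic energy in the gas phase.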